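A forecaster handed only the structures would ask first which ends of the two molecules should meet. The reaction as drawn is `COC(=O)[CH:5]=[N+:8]=[N-:1].CCOC(=O)[C:3]#[CH:6]>>CCOC(=O)[C:3]1=[CH:6][C@H:5](C(=O)OC)[N:8]=[N:1]1`. The step drawn here, read from left to right, is a 1,3-dipolar cycloaddition of a diazo compound to an alkyne. Partner A is `COC(=O)[CH:5]=[N+:8]=[N-:1]`, which bears N1, C5 and N8, and partner B is `[CH:6]#[C:3]C(=O)OCC`, which bears C3 and C6.

The drawing settles the connections. C5 bears the methyl ester group and one hydrogen, and it is joined to N8, which is joined to the terminal N1. C6 bears one hydrogen, and C3 bears the ethyl ester group. Two bonds form, C5-C6 and N1-C3, and they close a ring of five atoms. C5-N8 drops to a single bond, and C6-C3 goes from a triple bond to a double bond.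

The forecaster reasoned that the ester on partner B would make C6, the carbon remote from it, the electrophilic site. It expected the electron-rich C5 to reach toward C6. The forecaster concluded that C5-C6 should be the more advanced contact at the transition state. The forecaster reasoned that N1-C3 should stay noticeably longer, since the terminal nitrogen would be a weaker donor and C3 would carry the ester. The forecaster pictured a clearly uneven pair of forming bonds.

For the barrier, the forecaster argued that both partners were activated, and it reasoned that this should ease the electronic barrier. It assumed an entropy penalty for bringing two molecules together, and that penalty should come on top of the electronic barrier in the free energy. The forecaster reasoned that trading two pi bonds for two sigma bonds should release much energy. It concluded that such a step should have long forming bonds and an early transition state.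

The calculation locates a saddle point with a single imaginary frequency of 460i cm-1. The optimised structure has C5-C6 at 2.11 Å at the transition state. The forecast of 2.20 Å for C5-C6 proved 0.09 Å too long, which counts as a hit. For the nitrogen-carbon contact, the geometry has N1-C3 at 2.41 Å. The forecast of 2.55 Å for N1-C3 proved 0.14 Å too long, which counts as a hit.

Bond orders come in next, and the bond orders are of Wiberg's kind, in the IAO basis and the charges are IAO charges, at B3LYP-D3(BJ)/def2-SVP. Of the two forming bonds, the bond order of C5-C6 at the transition state, 0.37, is larger than that of N1-C3, 0.22. Among the bonds already present, the saddle point has a bond order of 1.23 for C5-N8 at the transition state, a bond order of 2.48 for C6-C3 and a bond order of 2.36 for N8-N1. How far have the forming bonds come? C5-C6 stands at 36% of its change in bond order, and N1-C3 stands at 20% of its change in bond order. The two forming bonds have made 28% of their change in bond order on average. The blind forecast that the transition state would be early holds: the transition state is early. Of the stretching of the two forming bonds in the imaginary mode, C5-C6 makes up 69%, and of the stretching of the two forming bonds in the imaginary mode, N1-C3 makes up 31%. Along the path the bonds change in one stage, with a synchronicity of 0.72 at the transition state.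

The energies come next, and unless something else is named, an energy here is a free energy (harmonic, 1 atm) at ωB97M-V/def2-TZVP on geometries from B3LYP-D3(BJ)/def2-SVP in the gas phase and a barrier is counted from the separated molecules. For the frontier orbitals, the gap from the HOMO of partner A to the LUMO of partner B at B3LYP-D3(BJ)/def2-SVP, 5.5 eV, is smaller than the gap from the HOMO of partner B to the LUMO of partner A at B3LYP-D3(BJ)/def2-SVP, 5.8 eV. Reaching the saddle-point geometry costs each partner a price, and the electronic distortion energy of partner A at B3LYP-D3(BJ)/def2-SVP in the gas phase, 18.5 kcal/mol, is larger than that of partner B, 8.4 kcal/mol. Between the distorted partners there is an electronic interaction energy of -15.8 kcal/mol between the two distorted partners at the transition state at B3LYP-D3(BJ)/def2-SVP in the gas phase. The 18.5 kcal/mol of electronic energy to distort partner A, the 8.4 kcal/mol of electronic energy to distort partner B and the electronic interaction energy of -15.8 kcal/mol between them add up to the barrier of 11.1 kcal/mol in electronic energy above the separated molecules at B3LYP-D3(BJ)/def2-SVP in the gas phase.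

The finished ring has C5-C6 at 1.49 Å at the product end of the path and N1-C3 at 1.43 Å. The step as a whole comes with a -34.1 kcal/mol reaction energy at ωB97M-V/def2-TZVP//B3LYP-D3(BJ)/def2-SVP in the gas phase, in free energy (harmonic, 1 atm), between the separate, relaxed molecules of the two sides. The height of the climb remains. Here the calculation arrives at a barrier of 27.2 kcal/mol at ωB97M-V/def2-TZVP//B3LYP-D3(BJ)/def2-SVP in the gas phase, in free energy (harmonic, 1 atm), above the separated molecules. The blind forecast of 26.0 kcal/mol for the barrier in free energy (harmonic, 1 atm) above the separated molecules at ωB97M-V/def2-TZVP//B3LYP-D3(BJ)/def2-SVP in the gas phase proved 1.2 kcal/mol too low, which counts as a hit.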